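For the step `CC(C)C[C:4](=[CH2:3])[CH2:6][S:1][C:2]#[N:8]>>CC(C)C[C:4]([CH2:3][N:8]=[C:2]=[S:1])=[CH2:6]`, how high is the barrier, and how far does the number differ from one level of theory to another?

N8-C3 has to form and S1-C6 has to break. The step drawn here, read from left to right, is a [3,3]-sigmatropic rearrangement of an allylic cyanate or thiocyanate to an isocyanate or isothiocyanate. In the reactant, S1 stands between C6 and the cyano carbon C2, and C2 is triply bonded to N8. C6 is attached to C4, and C4 carries the double bond to the methylene end C3 as well as the branched alkyl chain, which is drawn alike on both sides. N8, at the open end of the cyano group, has to reach C3, and S1 has to leave C6. The drawn bonds between these atoms are reordered in the same step: C4-C3 drops to a single bond, C6-C4 rises to a double bond, C2-S1 rises to a double bond and N8-C2 drops to a double bond. At the saddle point the reacting atoms S1, C2, N8, C3, C4 and C6 form a ring of six atoms.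

The saddle point and the minima on both sides were optimised at B3LYP-D3(BJ)/def2-SVP, and every other level in this answer is a single point on those geometries. Here the level is B3LYP-D3(BJ)/def2-SVP in the gas phase, energies are told in electronic energy and a barrier is measured from the reactant at its lowest located minimum, save where something else is named. Three questions stand open. What does going from the level of the geometries to each single-point level do to the barrier? How high is the barrier at each of them? And what reaction energy does each level give?

Take the shifts in turn, one functional after another. For the first single point, in electronic energy in the gas phase, the change from B3LYP-D3(BJ)/def2-SVP to M06-2X/6-31G(d)//B3LYP-D3(BJ)/def2-SVP raises the barrier, counted from the reactant at its lowest located minimum, by 6.1 kcal/mol. For the second, in electronic energy in the gas phase, the change from B3LYP-D3(BJ)/def2-SVP to PBE0-D3(BJ)/def2-TZVP//B3LYP-D3(BJ)/def2-SVP raises the barrier, counted from the reactant at its lowest located minimum, by 4.0 kcal/mol. For the third, in electronic energy in the gas phase, the change from B3LYP-D3(BJ)/def2-SVP to ωB97M-V/def2-TZVP//B3LYP-D3(BJ)/def2-SVP raises the barrier, counted from the reactant at its lowest located minimum, by 8.3 kcal/mol. For the fourth, in electronic energy in the gas phase, the change from B3LYP-D3(BJ)/def2-SVP to ωB97X-D/def2-TZVP//B3LYP-D3(BJ)/def2-SVP raises the barrier, counted from the reactant at its lowest located minimum, by 8.2 kcal/mol.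

The barriers themselves come in the same order of levels. In the calculation, the barrier in electronic energy above the reactant at its lowest located minimum in the gas phase, always with the saddle point and the minima on both sides as optimised at B3LYP-D3(BJ)/def2-SVP, comes to 19.3 kcal/mol at B3LYP-D3(BJ)/def2-SVP, 25.4 kcal/mol at M06-2X/6-31G(d), 23.3 kcal/mol at PBE0-D3(BJ)/def2-TZVP, 27.6 kcal/mol at ωB97M-V/def2-TZVP and 27.5 kcal/mol at ωB97X-D/def2-TZVP.

The last question looks at the two ends of the step: the reactant `[CH2:3]=[C:4]([CH2:6][S:1][C:2]#[N:8])CC(C)C`, with its cyano group on sulfur, and the product `[CH2:6]=[C:4]([CH2:3][N:8]=[C:2]=[S:1])CC(C)C`, with nitrogen bound to C3. The calculation gives a -11.3 kcal/mol reaction energy between the reactant and the product, each at its lowest located minimum, in electronic energy at B3LYP-D3(BJ)/def2-SVP in the gas phase. The first two single points come to a -7.0 kcal/mol reaction energy between the reactant and the product, each at its lowest located minimum, in electronic energy at M06-2X/6-31G(d)//B3LYP-D3(BJ)/def2-SVP in the gas phase and a -7.1 kcal/mol reaction energy between the reactant and the product, each at its lowest located minimum, in electronic energy at PBE0-D3(BJ)/def2-TZVP//B3LYP-D3(BJ)/def2-SVP in the gas phase. The other two come to a -3.1 kcal/mol reaction energy between the reactant and the product, each at its lowest located minimum, in electronic energy at ωB97M-V/def2-TZVP//B3LYP-D3(BJ)/def2-SVP in the gas phase and a -6.1 kcal/mol reaction energy between the reactant and the product, each at its lowest located minimum, in electronic energy at ωB97X-D/def2-TZVP//B3LYP-D3(BJ)/def2-SVP in the gas phase.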